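Read from left to right, the structures are `C[C:7]#[N+:9][N-:3][C:10](c1ccc(F)cc1)=[C:5](C)[CH3:8]>>C/[CH:7]=[N:9]/[N:3]=[C:10](/c1ccc(F)cc1)[C:5](C)=[CH2:8]`. On the left, C7 carries a methyl group and is drawn with a triple bond to N9, which bears the formal positive charge. N9 is bonded to N3, which bears the formal negative charge, and N3 is bonded to C10. C10 carries a para-fluorophenyl group and a double bond to C5. C5 carries two methyl groups, and C8 is the carbon of one of them, with H8 among its three hydrogens. Counting along the chain from C8 through C5, C10, N3 and N9 to C7 gives six atoms, with C8 at one end and C7 at the other.

On the right, the former H8 stands on C7, C8 is a methylene end, and the formal charges of the left-hand structure are gone. The H8-C7 bond forms and the H8-C8 bond breaks. C8-C5 rises to a double bond, C10-N3 rises to a double bond, and C5-C10 drops to a single bond, while N9-C7, drawn triple on the left, is drawn double on the right.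

As drawn, from left to right, this step is a [1,6] shift of hydrogen from a methyl group, cis to the dipole on the far carbon of the vinyl group, to the nitrile carbon of an N-vinyl nitrile imine, giving an azine. This shift is one of two rival steps of this nitrile imine, and this calculation does not show it to beat the other, ring closure to a 4H-pyrazole.

The saddle point and the minima on both sides were optimised at B3LYP-D3(BJ)/def2-SVP in gas phase, and every other level in this discussion is a single point on those geometries. How high is the barrier to carrying H8 from C8 to C7 at the geometry's own level? How far does that number differ at the other levels? And what is the reaction energy at each of them? What follows is electronic energy at B3LYP-D3(BJ)/def2-SVP in the gas phase, with each barrier counted from the reactant at its lowest located minimum, wherever nothing else is named.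

Start from the shifts, each counted from the geometry's own level. The dispersion term comes first. At B3LYP-D3(BJ)/def2-SVP, in electronic energy, the D3(BJ) dispersion term moves the barrier, counted from the reactant at its lowest located minimum, by 0.8 kcal/mol: the two values count as about the same. Two levels remain, and each differs from the geometry's own in both functional and basis set. Going from B3LYP-D3(BJ)/def2-SVP to M06-2X/def2-TZVP//B3LYP-D3(BJ)/def2-SVP, in electronic energy in the gas phase, raises the barrier, counted from the reactant at its lowest located minimum, by 3.4 kcal/mol. Then, going from B3LYP-D3(BJ)/def2-SVP to PBE0-D3(BJ)/def2-TZVP//B3LYP-D3(BJ)/def2-SVP, in electronic energy in the gas phase, moves the barrier, counted from the reactant at its lowest located minimum, by 0.5 kcal/mol: the two values count as about the same.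

With the shifts told, how high is the barrier itself at each of the four levels? With the saddle point and the minima on both sides kept as optimised at B3LYP-D3(BJ)/def2-SVP, the barrier in electronic energy above the reactant at its lowest located minimum in the gas phase comes to 22.5 kcal/mol at B3LYP-D3(BJ)/def2-SVP, 23.3 kcal/mol at B3LYP/def2-SVP, 25.9 kcal/mol at M06-2X/def2-TZVP and 22.0 kcal/mol at PBE0-D3(BJ)/def2-TZVP.

Now the reaction energies, in the same sequence of levels. For the passage from the nitrile imine to the azine, the calculation finds a reaction energy of -21.2 kcal/mol at B3LYP-D3(BJ)/def2-SVP in the gas phase, in electronic energy, between the reactant and the product, each at its lowest located minimum. Beside it stands a reaction energy of -21.2 kcal/mol at B3LYP/def2-SVP//B3LYP-D3(BJ)/def2-SVP in the gas phase, in electronic energy, between the reactant and the product, each at its lowest located minimum. Next comes a reaction energy of -24.0 kcal/mol at M06-2X/def2-TZVP//B3LYP-D3(BJ)/def2-SVP in the gas phase, in electronic energy, between the reactant and the product, each at its lowest located minimum. Last comes a reaction energy of -21.2 kcal/mol at PBE0-D3(BJ)/def2-TZVP//B3LYP-D3(BJ)/def2-SVP in the gas phase, in electronic energy, between the reactant and the product, each at its lowest located minimum.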